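In `CCOc1ccccc1-[c:5]1[n:8][n:4][n:6](C)[n:3]1>>CCOc1ccccc1[C:5]#[N+:3][N-:6]C.[N:8]#[N:4]`, the ring carbon C5 carries a phenyl ring with an ethoxy group on the carbon next to the point of attachment, and the ring nitrogen N6 carries a methyl group. The step drawn here, read from left to right, is a loss of dinitrogen from a 2,5-disubstituted tetrazole to a nitrile imine. The ring of the reactant is five-membered and holds one carbon and four nitrogens. Read round the ring, C5 is bonded to N8, N8 to N4, N4 to N6, N6 to N3, and N3 back to C5. The atoms N8, N4 and N3 carry no substituent. The two substituted atoms, C5 and N6, are not neighbours: N3 lies between them on one side of the ring, and N8 and N4 lie between them on the other. No bond within the ethoxyphenyl group or the methyl group changes across the arrow. Two ring bonds break, C5-N8 and N6-N4. These two breaks divide the ring into a two-atom fragment, N8 and N4, and a three-atom chain, C5, N3 and N6. The two-atom fragment leaves as `[N:8]#[N:4]`, with N4-N8 drawn as a triple bond. The chain, which keeps both substituents, is `CCOc1ccccc1[C:5]#[N+:3][N-:6]C`. In it, C5-N3 is drawn as a triple bond, and C5 has two neighbours, the aryl carbon and N3. The central atom N3 bears a formal positive charge, and N6, bonded to N3 and the methyl carbon, bears a formal negative charge. Barriers from the reactant at its lowest located minimum, in electronic energy, in the gas phase, on geometries optimised at B3LYP-D3(BJ)/def2-SVP. Between B3LYP-D3(BJ)/def2-SVP and ωB97M-V/def2-TZVP this step's barrier moves by +7.6 kcal/mol: from 42.7 kcal/mol to 50.3 kcal/mol. Among the 125 steps of its class computed alike the median move is +7.9 kcal/mol; between +6.8 kcal/mol and +9.0 kcal/mol lie eight of ten: this step lies inside that span. For a next step of this class computed alike: add the class's median to the barrier at B3LYP-D3(BJ)/def2-SVP and allow for 1.1 kcal/mol: so near the sum came to the barrier at ωB97M-V/def2-TZVP in eight of ten or more of these steps. For this step the sum is 50.6 kcal/mol and the barrier at ωB97M-V/def2-TZVP 50.3 kcal/mol: 0.3 kcal/mol apart, within the allowance.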